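`CC[C:8]#[N+:2][CH2-:6].c1cncc([C:5]#[CH:7])c1>>CC[C:8]1=[N:2][CH2:6][CH:7]=[C:5]1c1cccnc1`

`CC[C:8]#[N+:2][CH2-:6].CC[C:5]#[CH:7]>>CC[C:8]1=[N:2][CH2:6][CH:7]=[C:5]1CC`

Taken from left to right as drawn, each of the two reactions is a 1,3-dipolar cycloaddition of a nitrile ylide to an alkyne.

The one change between the two reactions lies in the alkyne: its C5 carries a 3-pyridyl ring in the 3-pyridyl member and an ethyl group in the ethyl member. Two molecules stand on the left-hand side of each reaction. One is the same nitrile ylide in both members, a chain of the methylene carbon C6, the nitrogen N2 and the carbon C8, with a formal negative charge on C6, a formal positive charge on N2 and an ethyl group on C8. The other is a terminal alkyne, in which C5 is triply bonded to C7. Each right-hand side is one molecule, built on a five-membered ring that holds one nitrogen atom. Two bonds stand there that the left-hand side lacks: C8-C5 and C6-C7. C5-C7, a triple bond on the left, is drawn as a double bond on the right. The carbon-nitrogen triple bond of the ylide is a double bond in the ring, and the formal charges are gone. The changed group stands directly on C5 on both sides, an atom whose bonds change: an alkyne carbon on the left, a ring carbon on the right.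

Both reaction energies are defined alike: the difference between the separate, relaxed molecules of the two sides, with the left-hand side subtracted; two reaction energies within 1.0 kcal/mol of each other are too close to call; otherwise the more negative one is named as the lower; reactants and products keep the structures optimised at B3LYP-D3(BJ)/def2-SVP, at whichever level their energy is computed; the reaction energies compared are electronic ones, for the gas phase.

At B3LYP/def2-SVP, -84.9 kcal/mol is computed as the reaction energy of the 3-pyridyl member, -86.7 kcal/mol as that of the ethyl member: a difference of 1.8 kcal/mol, and the ethyl member lies lower.

Taken at B3LYP-D3(BJ)/def2-SVP, the reaction energy is -92.4 kcal/mol in the 3-pyridyl member's case and -93.3 kcal/mol in the ethyl member's: too close to call, the difference being 0.9 kcal/mol.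

Run the ethyl member's reaction forwards and the 3-pyridyl member's backwards, on paper: the energy of that exchange is the ethyl member's reaction energy less the 3-pyridyl member's.

The shifts from B3LYP/def2-SVP to B3LYP-D3(BJ)/def2-SVP are -7.5 kcal/mol (the 3-pyridyl member) and -6.6 kcal/mol (the ethyl member); the difference reads -1.8 kcal/mol at B3LYP/def2-SVP and -0.9 kcal/mol at B3LYP-D3(BJ)/def2-SVP and so changes by 0.9 kcal/mol.

In this class, where 330 pairs of 305 reactions are counted, a pair's difference changes by a median of 0.7 kcal/mol, against 7.0 kcal/mol for a reaction energy alone, both as sizes; in eight pairs out of ten the change is 1.4 kcal/mol or less; 218 pairs can be ranked at B3LYP/def2-SVP, and at B3LYP-D3(BJ)/def2-SVP the ranking is unchanged in 161, reversed in 1 and lost, as too close, in 56; this pair is one of the pairs counted for the class.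

If a further pair from the class is to be judged, the difference at B3LYP/def2-SVP is kept as the estimate at B3LYP-D3(BJ)/def2-SVP, with 1.4 kcal/mol either way covering eight cases out of ten; of the 218 ranked pairs the ranking survives in 161; one reaction energy alone shifts by 7.0 kcal/mol in the median, at least double the 0.7 kcal/mol of a difference; agreement between the two settings is counted; the accuracy of either level is a separate matter.

Held against that rule, this pair's difference changes by 0.9 kcal/mol, within the rule's 1.4 kcal/mol; and a ranking is possible at B3LYP/def2-SVP (the ethyl member lower) but not at B3LYP-D3(BJ)/def2-SVP.

How often such an estimate holds was counted on some computed cases of the class; for further cases it may hold less often.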